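`C[C@@H:1]1[O:5][C:13](=O)[CH2:2]1>>C[CH:1]=[CH2:2].O=[C:13]=[O:5]` is the first reaction of this case, and `[H]/N=[CH:11]/[O:8][CH:14](N)[NH2:6]>>[H]/[N:6]=[CH:14]/N.N=[C:11]=[O:8].[H][H]` is the second reaction. They share no molecule, and every atom label belongs to one of them alone.

The first reaction starts from a single molecule, `C[C@@H:1]1[O:5][C:13](=O)[CH2:2]1`, a cyclic ester whose ring has four members. Read round the ring, C1 is bonded to O5, O5 to C13, C13 to C2, and C2 back to C1. C1 is a stereocentre that bears a methyl group and one hydrogen. C13 is the carbonyl carbon and carries the oxygen outside the ring. C2 is a methylene group, and O5 is the ring oxygen of the ester. Two ring bonds that share no atom are cut: C2-C13 breaks and C1-O5 breaks. The two ring bonds that remain change in kind: C1-C2 rises to a double bond, and C13-O5 rises to a double bond. The hydrocarbon part ends as propene, `C[CH:1]=[CH2:2]`, in which the stereocentre at C1 is gone. The ester group ends as carbon dioxide, `O=[C:13]=[O:5]`, with C13 doubly bonded to an oxygen on either side. At the saddle point the reacting atoms C1, C2, C13 and O5 form a ring of four atoms. All six hydrogens of the molecule sit on carbon: three in the methyl group, one on C1 and two on C2. Each of them is drawn on the same carbon in the reactant and in propene. The drawings are silent on the sequence of these changes, and none is claimed.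

All barriers here stand at ωB97M-V/def2-TZVP on geometries from B3LYP-D3(BJ)/def2-SVP in the gas phase; each barrier is counted from the minimum at the reactant end of the path. Temperature 298.15 K; zero-point and thermal terms from a frequency calculation at B3LYP-D3(BJ)/def2-SVP. For the first reaction, in kcal/mol: 41.3 in electronic energy, 38.5 with zero-point energy, 38.9 as an enthalpy, 37.9 as a free energy (harmonic, 1 atm), 38.1 as a free energy (low modes after Grimme, 1 M).

The second reaction also starts from a single molecule, `[H]/N=[CH:11]/[O:8][CH:14](N)[NH2:6]`, which is an open chain. At its centre stands O8, an oxygen that links two carbons by single bonds. On one side is C11, which holds a double bond to an imine nitrogen with one hydrogen, and which bears the hydrogen H11. On the other side is C14, a saturated carbon with one hydrogen and two amino groups. One of these amino groups is unlabelled; the nitrogen of the other is N6, which bears H6 and a further hydrogen. Three bonds are cut: C11-H11 breaks, N6-H6 breaks, and C14-O8 breaks. One bond is new: H11-H6 forms, and the two hydrogens leave as dihydrogen, `[H][H]`. C11-O8 rises to a double bond, and C11 ends doubly bonded on both sides in isocyanic acid, `N=[C:11]=[O:8]`. C14-N6 rises to a double bond, and the product is formamidine, `[H]/[N:6]=[CH:14]/N`, with the unlabelled amino group still on C14. At the saddle point the reacting atoms H11, C11, O8, C14, N6 and H6 form a ring of six atoms. The chain has seven bonds to hydrogen: one on the imine nitrogen, one on C11, one on C14, two on the unlabelled amino nitrogen and two on N6.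

From electronic energy to free energy, the second reaction's barrier in kcal/mol reads 44.3 (electronic energy), 37.4 (zero-point energy added), 37.7 (enthalpy), 36.7 (free energy, harmonic, 1 atm), 36.8 (free energy, low modes after Grimme, 1 M). From 1 atm to 1 M neither free-energy barrier moves: in each reaction one species becomes one saddle point. The low modes' treatment after Grimme moves the first reaction's barrier by about +0.1 and the second's by about +0.2 kcal/mol in the last step, apart from the standard state.

Read off the drawings, the two reactions have several things in common. Each begins with one molecule and ends with separate fragments. Each cuts a single bond from a saturated carbon to an oxygen and turns the other bond of that oxygen into a double bond. Each sets free a small molecule whose central carbon is doubly bonded on both sides: carbon dioxide in the one, isocyanic acid in the other. Each leaves behind a fragment with a new double bond, between two carbons in propene and between carbon and nitrogen in formamidine. The differences are many. One reactant is a ring and the other a chain; one contains carbon, hydrogen and oxygen alone, while the other holds three nitrogens besides. One ends as two fragments, the other as three. In the cyclic ester bonds are cut and none is made, whereas the chain makes a bond between two hydrogens. The comparison is one of two whole cases, and it isolates no single feature.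

Where hydrogen stands among the changing bonds can be read directly: one or more of the bonds that form or break in the second reaction end at a hydrogen atom, in the first reaction none does; both start from one molecule and end as more than one. Setting the cleavage of the cyclic ester beside the fragmentation of the chain, the calculation finds that in electronic energy the second reaction's barrier is the higher by 3.0 kcal/mol; in free energy (low modes after Grimme, 1 M) the first reaction's is, by 1.3 kcal/mol: the order has turned round. Computed for the same two fragmentations, zero-point energy shifts the second reaction's barrier by -6.9 and the first reaction's by -2.8 kcal/mol; 4.1 kcal/mol lies between the two steps, and the lower one is the second reaction's. Counting the bonds to hydrogen off the drawings gives six for the cyclic ester and seven for the chain, and above 2,500 cm-1 the first reaction has six modes in the reactant and six at the saddle point, the second seven and five; in both the first count equals the number of bonds to hydrogen atoms; in the second reaction two bonds to hydrogen break, C11-H11 and N6-H6, and two such modes are missing at the saddle point; in the first reaction none breaks and none is missing. Of the chain's seven bonds to hydrogen, C11-H11 breaks and N6-H6 breaks; the modes above 2,500 cm-1 move the first reaction's barrier by +0.3 and the second's by -9.0 kcal/mol: the second reaction's part is the lower by 9.3 kcal/mol; all other modes together move the first's by -3.1 and the second's by +2.1 kcal/mol. In the present pair, a cyclic ester beside a chain that gives off dihydrogen, the zero-point step is the lower where a hydrogen is among the atoms whose bonds form or break, as in 78 of 100 pairs of this kind. The modes above 2,500 cm-1 are the stretches of the bonds to hydrogen; in the second reaction the two bonds to hydrogen that break have no such stretch at the saddle point, and these stretches' zero-point energy comes off the barrier. As to the cleavage of the cyclic ester into propene and carbon dioxide, the first reaction's zero-point step, -2.8 kcal/mol, lies between the first and the last tenth of the 2,894 reactions from one molecule with no hydrogen among the atoms whose bonds form or break, whose changing bonds close a ring of four: median -1.9, first and last tenth -3.3 and -0.8 kcal/mol. For the chain that ends as formamidine, isocyanic acid and dihydrogen, among the 1,084 reactions from one molecule with a hydrogen among the atoms whose bonds form or break, whose changing bonds close a ring of six, the zero-point step has a median of -3.9 and its first and last tenth at -5.4 and -2.1 kcal/mol: the second reaction's, -6.9 kcal/mol, lies below the first.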